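`C/[N+:9]([CH2-:1])=[CH:8]/C.CCC[C:7]#[C:6]C`

The ring to keep in mind is the one the five reacting atoms form at the saddle point, C1, N9, C8, C6 and C7, in this step: `C/[N+:9]([CH2-:1])=[CH:8]/C.CCC[C:7]#[C:6]C>>CCC[C:7]1=[C:6](C)[C@H:8](C)[N:9](C)[CH2:1]1`. As drawn, from left to right, this step is a 1,3-dipolar cycloaddition of an azomethine ylide to an alkyne.

Reading the structures first. In the ylide, N9 carries a methyl group and the formal plus charge, and it is joined to the methylene end C1, which has the formal minus charge, and by a double bond to C8, which bears a methyl group. The alkyne has a methyl group on C6 and a propyl chain on C7. Two bonds form, C8-C6 and C1-C7, so a ring closes through N9. C8-N9 drops to a single bond. C6-C7 is drawn triple on the left and double in the product.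

The saddle point and the minima on both sides were optimised at B3LYP-D3(BJ)/def2-SVP, and every other level here is a single point on those geometries. How high is the saddle point, and what energy does the whole step release? What do the other levels make of that saddle point? Energies are given in electronic energy at B3LYP-D3(BJ)/def2-SVP in the gas phase and a barrier is counted from the separated molecules, unless something else is named. The calculation finds a 2.0 kcal/mol barrier at B3LYP-D3(BJ)/def2-SVP in the gas phase, in electronic energy, above the separated molecules. For the whole step, it has a reaction energy of -81.3 kcal/mol at B3LYP-D3(BJ)/def2-SVP in the gas phase, in electronic energy, between the separate, relaxed molecules of the two sides.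

Now one level after another, starting with PBE0-D3(BJ)/def2-TZVP. Here the saddle point comes out with a 3.8 kcal/mol barrier at PBE0-D3(BJ)/def2-TZVP//B3LYP-D3(BJ)/def2-SVP in the gas phase, in electronic energy, above the separated molecules. The whole step comes out with a reaction energy of -84.4 kcal/mol at PBE0-D3(BJ)/def2-TZVP//B3LYP-D3(BJ)/def2-SVP in the gas phase, in electronic energy, between the separate, relaxed molecules of the two sides. Which way does that shift the barrier? In electronic energy in the gas phase, the change from B3LYP-D3(BJ)/def2-SVP to PBE0-D3(BJ)/def2-TZVP//B3LYP-D3(BJ)/def2-SVP raises the barrier, counted from the separated molecules, by 1.8 kcal/mol.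

Then ωB97X-D/def2-SVP. For the saddle point, the computed value is a 3.8 kcal/mol barrier at ωB97X-D/def2-SVP//B3LYP-D3(BJ)/def2-SVP in the gas phase, in electronic energy, above the separated molecules. For the whole step, the computed value is a reaction energy of -90.0 kcal/mol at ωB97X-D/def2-SVP//B3LYP-D3(BJ)/def2-SVP in the gas phase, in electronic energy, between the separate, relaxed molecules of the two sides. And the shift for this one? In electronic energy in the gas phase, the change from B3LYP-D3(BJ)/def2-SVP to ωB97X-D/def2-SVP//B3LYP-D3(BJ)/def2-SVP raises the barrier, counted from the separated molecules, by 1.8 kcal/mol.

Last comes M06-2X/6-31G(d), whole step included: the step has a reaction energy of -88.1 kcal/mol at M06-2X/6-31G(d)//B3LYP-D3(BJ)/def2-SVP in the gas phase, in electronic energy, between the separate, relaxed molecules of the two sides. What about the shift here? In electronic energy in the gas phase, the change from B3LYP-D3(BJ)/def2-SVP to M06-2X/6-31G(d)//B3LYP-D3(BJ)/def2-SVP moves the barrier, counted from the separated molecules, by 0.5 kcal/mol: the two values count as about the same. The saddle point itself has a 1.5 kcal/mol barrier at M06-2X/6-31G(d)//B3LYP-D3(BJ)/def2-SVP in the gas phase, in electronic energy, above the separated molecules. The step has a second starting point as well, and from there the calculation has a 7.5 kcal/mol barrier at M06-2X/6-31G(d)//B3LYP-D3(BJ)/def2-SVP in the gas phase, in electronic energy, above the complex of the two partners. The depth of the complex is no sharp number here: in a double-zeta basis close partners borrow each other's basis functions, and that lowers both the complex and the transition state by a few kcal/mol against the separated molecules.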